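The bonds to be made and broken are read from the drawn step, `[CH:3]#[N+:4][NH-:7].O=[N+]([O-])c1ccc([C:1]#[CH:8])cc1>>O=[N+]([O-])c1ccc(-[c:1]2[cH:3][n:4][nH:7][cH:8]2)cc1`. As drawn, from left to right, this step is a 1,3-dipolar cycloaddition of a nitrile imine to an alkyne.

The left side holds two molecules. The nitrile imine `[CH:3]#[N+:4][NH-:7]` carries a formal positive charge on N4 and a formal negative charge on N7; C3 and N7 each bear one hydrogen, and N4 bears none. The alkyne `[CH:8]#[C:1]c1ccc([N+](=O)[O-])cc1` has one hydrogen on its terminal carbon, C8, while its internal carbon, C1, bears a benzene ring with a nitro group in the para position. The right side holds one molecule, the pyrazole `O=[N+]([O-])c1ccc(-[c:1]2[cH:3][n:4][nH:7][cH:8]2)cc1`, whose five-membered ring consists of C1, C3, N4, N7 and C8.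

Two bonds are new on the product side. C3-C1 forms between the carbon of the nitrile imine and the alkyne carbon that bears the benzene ring. N7-C8 forms between the negatively charged nitrogen and the terminal alkyne carbon. Every atom pair bonded on the left is still bonded on the right, and nothing breaks outright. With the ring written in localised double bonds, C3-N4 drops to a double bond, and C1-C8 drops to a double bond as well. Neither formal charge of the nitrile imine appears in the product as drawn.

The geometries, the harmonic frequencies and the energies all come from one level, B3LYP-D3(BJ)/def2-SVP in the gas phase; the class is one in which two molecules become one; both reaction energies are taken between the separate, relaxed molecules of the two sides, the reactant side's energy being taken off the product side's; 298.15 K, every species an ideal gas at 1 atm. A correction of +19.0 kcal/mol leads from this step's reaction energy of -110.6 kcal/mol in electronic energy to -91.6 kcal/mol in free energy. By itself the entropy term is +13.5 kcal/mol: of two molecules' translation and rotation only one molecule's is left in the product; the remaining +5.5 kcal/mol of the correction comes from zero-point energy and thermal enthalpy. Class aside, over 22,021 computed steps in which two molecules become one, none larger than 28 non-hydrogen atoms, the middle one of the corrections is +18.1 kcal/mol; four in five stay between +16.1 kcal/mol and +19.7 kcal/mol; a step of an unknown class can go by this: add 18.1 kcal/mol to its electronic reaction energy, give or take 2.0 kcal/mol. The margin is too narrow for some kinds of joining, though, whose correction is only about 15 kcal/mol. Set apart as this class, 384 counted steps show a median correction of +20.0 kcal/mol, with +18.5 kcal/mol to +21.5 kcal/mol for four in five; this step lies inside that range. The reaction energy in free energy of a further step of this class is estimated by its electronic reaction energy plus 20.0 kcal/mol, the margin being 1.5 kcal/mol, as far as that range reaches from the median; such a margin covers the correction alone and says nothing of how accurate either reaction energy is. On this step, by the count of molecules alone, -110.6 kcal/mol plus 18.1 kcal/mol gives -92.5 kcal/mol, 0.9 kcal/mol from the computed -91.6 kcal/mol: inside the count's margin of 2.0 kcal/mol. By the class's rule the estimate is -110.6 kcal/mol plus 20.0 kcal/mol, or -90.6 kcal/mol: a gap of 1.0 kcal/mol to the computed -91.6 kcal/mol, inside that rule's margin of 1.5 kcal/mol; of the two the rule by the count of molecules lands nearer.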